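`CCC/[C:1](C)=[S+:3]/[O-:2].C[C:9]#[C:5]Br>>CCC[C@@:1]1(C)[S:3][O:2][C:9](C)=[C:5]1Br`

`C/[C:1](CC#N)=[S+:3]\[O-:2].C[C:9]#[C:5]Br>>C[C@@:1]1(CC#N)[S:3][O:2][C:9](C)=[C:5]1Br`

One class holds both reactions shown: taken from left to right as drawn, either one is a 1,3-dipolar cycloaddition of a sulfine (a thiocarbonyl oxide) to an alkyne.

The single change between the two structures is one group on C1: the propyl member has a propyl group there, the cyanomethyl member a cyanomethyl group, a methylene carbon that carries a cyano group. On the left-hand side of each reaction stand two molecules. One is the sulfine, with C1 double-bonded to S3, O2 attached to S3, a formal positive charge on S3 and a formal negative charge on O2. The other, the same in both members, is a bromoalkyne, with C5 bearing the bromine, C9 bearing a methyl group and a triple bond between them. On the right-hand side stands one molecule, a ring of five atoms: C1, S3, O2, C9 and C5. Two bonds are new in both members: C1-C5 forms and O2-C9 forms, which closes the ring. C1-S3 drops to a single bond, C5-C9 is a double bond on the right-hand side in place of the triple bond, and the formal charges are gone. The changed group sits directly on C1, an atom whose bonds change, on both sides: on the sulfine carbon at the left, on the ring carbon bonded to S3 and C5 at the right. In the cyanomethyl member the cyano group stands one atom away from C1, attached through the methylene carbon.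

A reaction energy is, for both members, the difference between the separate, relaxed molecules of the two sides, left-hand side subtracted from right-hand side; the four reaction energies are electronic energies, computed for the gas phase; structures are not part of the comparison: reactants and products are those optimised at B3LYP-D3(BJ)/def2-SVP for both levels; reaction energies are ranked with their signs, the more negative being the lower, and not ranked at 1.0 kcal/mol or less apart.

The propyl member has a reaction energy of -65.6 kcal/mol at B3LYP-D3(BJ)/def2-SVP, the cyanomethyl member one of -67.2 kcal/mol: the cyanomethyl member is lower in reaction energy by 1.6 kcal/mol.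

At B3LYP-D3(BJ)/def2-TZVP, -47.9 kcal/mol is computed as the reaction energy of the propyl member, -50.1 kcal/mol as that of the cyanomethyl member; the difference comes to 2.2 kcal/mol, and the lower value belongs to the cyanomethyl member.

Subtracting the propyl member's reaction energy from the cyanomethyl member's gives the energy of a formal exchange: the cyanomethyl member's reaction forwards, the propyl member's backwards.

The shifts from B3LYP-D3(BJ)/def2-SVP to B3LYP-D3(BJ)/def2-TZVP are +17.7 kcal/mol (the propyl member) and +17.1 kcal/mol (the cyanomethyl member); the difference reads -1.6 kcal/mol at B3LYP-D3(BJ)/def2-SVP and -2.2 kcal/mol at B3LYP-D3(BJ)/def2-TZVP and so changes by 0.6 kcal/mol.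

From 461 reactions of this class 566 pairs were formed and counted: a pair's difference changes by a median of 0.6 kcal/mol, against 18.9 kcal/mol for a reaction energy alone, both as sizes; in eight pairs out of ten the change is 1.3 kcal/mol or less; a lower member can be named at B3LYP-D3(BJ)/def2-SVP in 435 pairs: at B3LYP-D3(BJ)/def2-TZVP the same member is lower in 389, the other in none, and the call is too close in 46; this pair was itself counted.

In the case of one more pair from this class, the difference at B3LYP-D3(BJ)/def2-SVP is kept as the estimate at B3LYP-D3(BJ)/def2-TZVP, with 1.3 kcal/mol either way covering eight cases out of ten; of the 435 ranked pairs the ranking survives in 389; single reaction energies are shifted at least twice as much, 18.9 kcal/mol against 0.6 kcal/mol in the median; the counts compare one setting with the other and give no verdict on either level.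

Carried over unchanged, this pair's difference would be off by 0.6 kcal/mol, within the 1.3 kcal/mol allowed; the ranking is the same both times: the cyanomethyl member lies lower at B3LYP-D3(BJ)/def2-SVP and at B3LYP-D3(BJ)/def2-TZVP.

How often such an estimate holds was counted on some computed cases of the class; for further cases it may hold less often.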